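`[O-]C(=C[N+:9]#[N:8])[NH2:5]`

What has to happen to the bonds here? N5-N8 forms, N8-H5 forms, and N5-H5 breaks. The open-chain reactant `[O-]C(=C[N+:9]#[N:8])[NH2:5]` carries an amino group at N5 on one end and a diazonium group, N9 and N8, on the other. The product `O=c1c[n:9][nH:8][nH:5]1` is a ring of five atoms as drawn, with the former H5 now on N8. N5 and N8 are the two ends of the chain, so joining them closes the ring. H5 moves from one partner of the new bond to the other partner.

What does the saddle point look like? Three of the four named atoms form a ring there, and a bond that changes lies outside that ring. The saddle point and the minima on both sides were optimised at B3LYP-D3(BJ)/def2-SVP in the gas phase. Every other level is a single point on those structures.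

What must be fixed in advance for any energy to mean something? A convention: unless something else is named, an energy here is an electronic energy at B3LYP-D3(BJ)/def2-SVP in the gas phase, and a barrier is counted from the minimum at the reactant end of the path.

Now the sceptic's questions. How much of the barrier at the geometry's own level is owed to the dispersion term? What does a change of level do to the barrier of this one saddle point? And how high is the barrier at each level?

On the dispersion term the calculation is plain: at B3LYP-D3(BJ)/def2-SVP, in electronic energy, the D3(BJ) dispersion term moves the barrier, counted from the minimum at the reactant end of the path, by 0.4 kcal/mol, which counts as about the same.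

Then comes the step to the other level with its own basis set: in electronic energy in the gas phase, the change from B3LYP-D3(BJ)/def2-SVP to ωB97M-V/def2-TZVP//B3LYP-D3(BJ)/def2-SVP moves the barrier, counted from the minimum at the reactant end of the path, by 1.0 kcal/mol, which counts as about the same.

With the shifts told, what are the barriers themselves? For this ring closure with its hydrogen transfer, keeping the structures of the saddle point and of the minima on both sides as B3LYP-D3(BJ)/def2-SVP gave them, the barrier in electronic energy above the minimum at the reactant end of the path in the gas phase is 62.3 kcal/mol at B3LYP-D3(BJ)/def2-SVP, 62.8 kcal/mol at B3LYP/def2-SVP and 63.3 kcal/mol at ωB97M-V/def2-TZVP.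

What remains to ask is where the product minimum lies against the reactant minimum. At the geometry's own level the computed answer is an 8.3 kcal/mol reaction energy in electronic energy between the minima at the two ends of the path at B3LYP-D3(BJ)/def2-SVP in the gas phase. With the dispersion term left out, the same pair of minima shows an 8.6 kcal/mol reaction energy in electronic energy between the minima at the two ends of the path at B3LYP/def2-SVP//B3LYP-D3(BJ)/def2-SVP in the gas phase. The third level yields a 6.2 kcal/mol reaction energy in electronic energy between the minima at the two ends of the path at ωB97M-V/def2-TZVP//B3LYP-D3(BJ)/def2-SVP in the gas phase.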